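What the forecaster could see were the drawn structures, the bonds that change, the level and the medium; what it could not see was any computed number. The step as drawn is `CC(C)(C)/[CH:4]=[CH:5]/[CH2:2][Se@@:8](C)=[O:1]>>CC(C)(C)[C@H:4]([O:1][Se:8]C)[CH:5]=[CH2:2]`. As drawn, from left to right, this step is a [2,3]-sigmatropic rearrangement of an allylic sulfoxide or selenoxide (the Mislow-Evans type). In the reactant, Se8 carries O1, a methyl group and C2. C2 is the methylene end of the allyl unit, C5 is its middle atom, and C4 is its far end, which bears the tert-butyl group. In the product, O1 links C4 to Se8, selenium still bears its methyl group, and C5 and C2 make up a terminal vinyl unit. Reading the two sides against each other, C4-O1 forms and C2-Se8 breaks. C4-C5 drops to a single bond, C5-C2 rises to a double bond, and Se8-O1 drops to a single bond. The reacting atoms O1, Se8, C2, C5 and C4 make up a ring of five atoms.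

The forecaster reasoned that the highly polarized selenium-oxygen bond made the oxygen nucleophilic, and mistakenly thought the oxygen eager to leave selenium, though O1 stays bonded to Se8 and it is C2 that leaves. It reasoned that the long and soft carbon-selenium bond would stretch readily. The forecaster judged that a strong carbon-oxygen single bond would place the product well below the reactant. These features were thought to push the barrier down. A strongly exothermic step should have an early transition state with the forming bond still long and the breaking bond only modestly stretched. The tert-butyl group at the receiving terminus was expected to lengthen the forming distance a little and to add to the barrier. The forecast would thus name a barrier, a length for each of the two bonds and an early transition state.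

Three questions come next: how high the climb is, how long the two bonds are at the saddle point, and how far the step has travelled there. Unless something else is named, an energy here is an enthalpy at ωB97M-V/def2-TZVP on geometries from B3LYP-D3(BJ)/def2-SVP in the gas phase, and a barrier is counted from the minimum at the reactant end of the path. The calculation gives a barrier in enthalpy above the minimum at the reactant end of the path at ωB97M-V/def2-TZVP//B3LYP-D3(BJ)/def2-SVP in the gas phase that comes to 13.9 kcal/mol. The blind forecast of 15.0 kcal/mol for the barrier in enthalpy above the minimum at the reactant end of the path at ωB97M-V/def2-TZVP//B3LYP-D3(BJ)/def2-SVP in the gas phase lies 1.1 kcal/mol over the calculated value and counts as a hit. The step as a whole comes out with a reaction energy in enthalpy between the minima at the two ends of the path at ωB97M-V/def2-TZVP//B3LYP-D3(BJ)/def2-SVP in the gas phase that comes to -14.9 kcal/mol.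

Along the carbon-selenium bond, the path opens with a C2-Se8 distance of 2.05 Å at the reactant end of the path, and the saddle point has a C2-Se8 distance of 2.50 Å at the transition state. The forecast of 2.35 Å for C2-Se8 is 0.15 Å shorter than the calculated value and counts as a hit. On the forming side, the optimised structure has a C4-O1 distance of 2.15 Å. The forecast of 2.10 Å for C4-O1 is 0.05 Å shorter than the calculated value and counts as a hit. That contact ends as a C4-O1 distance of 1.44 Å at the product end of the path.

The path runs in two stages through a single transition state, with no minimum between them. By bond order is meant the Wiberg bond order in the IAO basis, by charge the IAO charge, at B3LYP-D3(BJ)/def2-SVP. The reactant end has 1.06 e on Se8 at the reactant end of the path and -0.86 e on O1. The saddle point of the step has 0.75 e on Se8 at the transition state and -0.75 e on O1. Among the bonds of the ring, the structure shows C5-C2 with a bond order of 1.43, C4-C5 with a bond order of 1.48 and Se8-O1 with a bond order of 1.15. The two bonds that are drawn as made and broken stand as C4-O1 with a bond order of 0.30 and C2-Se8 with a bond order of 0.42. C4-O1 has made 29% of its change in bond order, and C2-Se8 has made 46% of its change in bond order. On average the two forming and breaking bonds stand at 38% of their change in bond order. The blind forecast that the transition state would be early holds: the transition state is early.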